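Bonds to make and break in `Fc1ccc([C:6]2=[CH:7][C@@H:9]([SiH3:1])[CH:2]=[CH:3]2)cc1>>Fc1ccc([C:6]2=[CH:3][C@H:2]([SiH3:1])[CH:9]=[CH:7]2)cc1`: Si1-C2 forms and Si1-C9 breaks. Around the ring the double bonds trade places: C9-C7 rises to a double bond, C3-C6 rises to a double bond, C2-C3 drops to a single bond and C6-C7 drops to a single bond.

Check of the drawing: the ring has five carbons on both sides. C9 and C2 are direct neighbours, so the silyl group moves by one ring position. On the left, C9 carries the silyl group and one hydrogen; on the right, C2 does. The fluorophenyl group stays on C6 throughout. Strip the labels and the two sides differ in one thing, the stereo mark at the silyl-bearing carbon, so the drawn molecules are mirror images of each other.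

As drawn, from left to right, this step is a [1,5]-sigmatropic shift of a silyl group around a cyclopentadiene ring.

What I want from this step is a number for the barrier, and that word hides a choice. How high is the saddle point over the reactant? How far does that number move when the geometries stay and the level of theory changes? And what energy separates the two ends of the path? So I fix the convention before any number.

Convention for these notes: energies are given in electronic energy at ωB97M-V/def2-TZVP//B3LYP-D3(BJ)/def2-SVP in the gas phase, unless something else is named, and a barrier is counted from the reactant at its lowest located minimum. The silyl group crosses from C9 to C2 over a 12.9 kcal/mol barrier in electronic energy above the reactant at its lowest located minimum at ωB97M-V/def2-TZVP//B3LYP-D3(BJ)/def2-SVP in the gas phase.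

That is one quoted value for this saddle point. Now hold the geometries fixed and change only the level. On the geometries optimised at B3LYP-D3(BJ)/def2-SVP, the saddle point's and those of the minima on both sides, the barrier in electronic energy above the reactant at its lowest located minimum in the gas phase comes to 14.4 kcal/mol at B3LYP-D3(BJ)/def2-SVP, 14.3 kcal/mol at B3LYP-D3(BJ)/def2-TZVP, 12.5 kcal/mol at M06-2X/6-311+G(d,p), 13.8 kcal/mol at ωB97X-D/def2-TZVP and 12.9 kcal/mol at ωB97M-V/def2-TZVP.

I go through the other levels one at a time, with the level that produced the geometries as the reference. For the entry that keeps the functional of the geometries, set against B3LYP-D3(BJ)/def2-SVP, B3LYP-D3(BJ)/def2-TZVP//B3LYP-D3(BJ)/def2-SVP moves the barrier, counted from the reactant at its lowest located minimum, by 0.1 kcal/mol, which counts as about the same, both in electronic energy in the gas phase. Next in the list, set against B3LYP-D3(BJ)/def2-SVP, M06-2X/6-311+G(d,p)//B3LYP-D3(BJ)/def2-SVP lowers the barrier, counted from the reactant at its lowest located minimum, by 1.9 kcal/mol, both in electronic energy in the gas phase. Third of the three, set against B3LYP-D3(BJ)/def2-SVP, ωB97X-D/def2-TZVP//B3LYP-D3(BJ)/def2-SVP moves the barrier, counted from the reactant at its lowest located minimum, by 0.6 kcal/mol, which counts as about the same, both in electronic energy in the gas phase.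

Now the other end of the step, the mirror-image structure with the silyl group on C2. The path shows a 0.1 kcal/mol reaction energy in electronic energy between the minima at the two ends of the path at B3LYP-D3(BJ)/def2-SVP in the gas phase. It also shows a 0.2 kcal/mol reaction energy in electronic energy between the minima at the two ends of the path at ωB97M-V/def2-TZVP//B3LYP-D3(BJ)/def2-SVP in the gas phase.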